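The forecaster's first thought was that the hydrazinyl nitrogen would simply hop across the skeleton. Let me follow that thought with the structures in front of me. The reactant is `C/[N:3]=[C:5](\N)[C:7](=[O:1])[NH:2]N` and the product is `C[N:3]([C:5](N)=[C:7]=[O:1])[NH:2]N`. I read off the changes. N2-C7 breaks. N2-N3 forms. N2 carries its own amino group along. N3 keeps its methyl group. C5 keeps its amino group. N3-C5 drops to a single bond, and C7 ends as the middle carbon of a ketene unit. I accept this bookkeeping and move on.

Now the shape. The forecaster pictured N2, C7, C5 and N3 closing a four-membered ring at the saddle point. It reasoned that the migrating nitrogen would have to bridge two ends of the chain. It thought that the overlap with the pi system would be poor in such an arrangement. The forecaster argued that the methyl group and the amino group might help somewhat by pushing density toward the new bond. It reasoned that a strong amide bond would be traded for a weaker link between two nitrogens and for a costly ketene. From this the forecaster concluded that the barrier should be large. It also inferred that the transition state should lie late. The forecaster expected the old bond to be stretched a good way and the new bond to sit inside bonding distance already.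

That is the forecast. I turn to the calculation, geometry before energy.

I take the new bond. The optimised saddle point has N2-N3 measuring 1.82 Å at the transition state. The forecast of 1.85 Å for N2-N3 came out 0.03 Å too long, which counts as a hit. For scale, the path ends with N2-N3 measuring 1.42 Å at the product end of the path.

I go on to the old bond. It starts out as N2-C7 measuring 1.35 Å at the reactant end of the path. At the top of the path I find N2-C7 measuring 1.58 Å at the transition state. On this length, the forecast of 2.00 Å for N2-C7 came out 0.42 Å too long.

Next I want the energy. A convention is needed here: energies are given in electronic energy at ωB97M-V/def2-TZVP//B3LYP-D3(BJ)/def2-SVP in the gas phase, unless something else is named, and a barrier is counted from the minimum at the reactant end of the path. The climb comes out as a barrier in electronic energy above the minimum at the reactant end of the path at ωB97M-V/def2-TZVP//B3LYP-D3(BJ)/def2-SVP in the gas phase that comes to 99.9 kcal/mol. The blind forecast of 52.0 kcal/mol for the barrier in electronic energy above the minimum at the reactant end of the path at ωB97M-V/def2-TZVP//B3LYP-D3(BJ)/def2-SVP in the gas phase came out 47.9 kcal/mol too low.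

How far along are the bonds at the top? One note on the measures: the bond orders are of Wiberg's kind, in the IAO basis and the charges are IAO charges, at B3LYP-D3(BJ)/def2-SVP. N2-N3 stands at 60% of its change in bond order at the transition state. N2-C7 stands at 42% of its change in bond order. On average the two forming and breaking bonds stand at 51% of their change in bond order. As for the position of the saddle point, the blind forecast that the transition state would be late does not hold: this is a central transition state.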